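Look at what sits on the reacting atoms, and start with `CC(C)(C)[N:1]=[N+:8]=[N-:4]`: N1 carries a tert-butyl group, N8 stands in the middle of the chain, and N4 is the bare end. Now take `CC(=O)[C:5]#[CH:6]`: C5 carries an acetyl group, and C6 carries a hydrogen. What does the drawing make of these two? Here it is whole: `CC(C)(C)[N:1]=[N+:8]=[N-:4].CC(=O)[C:5]#[CH:6]>>CC(=O)[c:5]1[n:1](C(C)(C)C)[n:8][n:4][cH:6]1`.

The step drawn here, read from left to right, is a 1,3-dipolar cycloaddition of an azide to an alkyne.

Which bonds must form? N1-C5 forms and N4-C6 forms, so a five-membered ring closes through C5, N1, N8, N4 and C6. In the drawn product, you find the acetyl group on C5 beside the tert-butyl group on N1.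

Where do the structures come from? The saddle point and the minima on both sides were optimised at B3LYP-D3(BJ)/def2-SVP, and every other level you meet here is a single point on those geometries. So ask three things. How high is the barrier at the geometry's own level? What does each other level give? And what is the reaction energy at each?

One convention comes before any energy: what follows is electronic energy at B3LYP-D3(BJ)/def2-SVP in the gas phase, with each barrier counted from the separated molecules, wherever nothing else is named. You start from a 9.0 kcal/mol barrier in electronic energy above the separated molecules at B3LYP-D3(BJ)/def2-SVP in the gas phase. The first single point gives you a 15.8 kcal/mol barrier in electronic energy above the separated molecules at B3LYP/6-31G(d)//B3LYP-D3(BJ)/def2-SVP in the gas phase. With the next level you have a 13.6 kcal/mol barrier in electronic energy above the separated molecules at B3LYP-D3(BJ)/def2-TZVP//B3LYP-D3(BJ)/def2-SVP in the gas phase. The level after that brings an 8.6 kcal/mol barrier in electronic energy above the separated molecules at PBE0-D3(BJ)/def2-SVP//B3LYP-D3(BJ)/def2-SVP in the gas phase. The final single point comes to a 15.2 kcal/mol barrier in electronic energy above the separated molecules at ωB97X-D/6-311+G(d,p)//B3LYP-D3(BJ)/def2-SVP in the gas phase.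

Now the whole way from the two molecules to the ring. Your starting value is a reaction energy that comes to -77.4 kcal/mol in electronic energy between the separate, relaxed molecules of the two sides at B3LYP-D3(BJ)/def2-SVP in the gas phase. The first single point has a reaction energy that comes to -70.5 kcal/mol in electronic energy between the separate, relaxed molecules of the two sides at B3LYP/6-31G(d)//B3LYP-D3(BJ)/def2-SVP in the gas phase. Then you read a reaction energy that comes to -67.8 kcal/mol in electronic energy between the separate, relaxed molecules of the two sides at B3LYP-D3(BJ)/def2-TZVP//B3LYP-D3(BJ)/def2-SVP in the gas phase. The level after that has a reaction energy that comes to -86.5 kcal/mol in electronic energy between the separate, relaxed molecules of the two sides at PBE0-D3(BJ)/def2-SVP//B3LYP-D3(BJ)/def2-SVP in the gas phase. The final one has a reaction energy that comes to -76.7 kcal/mol in electronic energy between the separate, relaxed molecules of the two sides at ωB97X-D/6-311+G(d,p)//B3LYP-D3(BJ)/def2-SVP in the gas phase.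

How far does each barrier stand from the geometry's own level? Take the levels in the same order. For the first, set against B3LYP-D3(BJ)/def2-SVP, B3LYP/6-31G(d)//B3LYP-D3(BJ)/def2-SVP raises the barrier, counted from the separated molecules, by 6.8 kcal/mol; both barriers are in electronic energy in the gas phase. For the second, set against B3LYP-D3(BJ)/def2-SVP, B3LYP-D3(BJ)/def2-TZVP//B3LYP-D3(BJ)/def2-SVP raises the barrier, counted from the separated molecules, by 4.6 kcal/mol; both barriers are in electronic energy in the gas phase. Turn to the third: set against B3LYP-D3(BJ)/def2-SVP, PBE0-D3(BJ)/def2-SVP//B3LYP-D3(BJ)/def2-SVP moves the barrier, counted from the separated molecules, by 0.4 kcal/mol: the two values count as about the same; both barriers are in electronic energy in the gas phase. And for the fourth, set against B3LYP-D3(BJ)/def2-SVP, ωB97X-D/6-311+G(d,p)//B3LYP-D3(BJ)/def2-SVP raises the barrier, counted from the separated molecules, by 6.2 kcal/mol; both barriers are in electronic energy in the gas phase.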